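At the reactant end of the path, before any bond has started to change, there are two separate molecules, and the reaction as drawn is `O=c1o[cH:6][cH:1][cH:2][cH:4]1.c1ccc([CH:5]=[CH2:7])nc1>>O=C1O[C@H:6]2[CH:1]=[CH:2][C@@H:4]1[C@H:5](c1ccccn1)[CH2:7]2`. As drawn, from left to right, this step is a Diels-Alder reaction of a 2-pyrone with an alkene.

Take the pyrone. It is a six-membered ring of five carbons and one oxygen, with a carbonyl group on the carbon beside that oxygen. Walking round the ring from the ring oxygen, the carbons come in the order C6, C1, C2, C4, and C4 closes back onto the carbonyl carbon. Each of these four carbons carries one hydrogen and no other group. The two reacting carbons of the pyrone stand at the ends of that run: C6 has the ring oxygen on it, and C4 has the carbonyl carbon on it. In the drawing, C1-C6 and C4-C2 are double bonds, and C2-C1 is the single bond between them.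

The other molecule is a vinylpyridine, a pyridine ring carrying a two-carbon alkene. C5 is the alkene carbon joined to the pyridine, at the ring carbon next to the nitrogen, and it has one hydrogen. C7 is the methylene end, with two hydrogens and no other group.

Now the changes. Two bonds form, both between the two molecules: C4-C5 and C6-C7. The pyrone carbon that bears the carbonyl carbon joins the alkene carbon that bears the pyridine, and the pyrone carbon that bears the ring oxygen joins the methylene end. No bond breaks outright. C1-C6 drops to a single bond, C4-C2 drops to a single bond, and C5-C7 drops to a single bond. C2-C1 rises to a double bond. The carbonyl group and the ring oxygen stay as drawn on both sides.

The product is a cage with C4 and C6 as its two bridgeheads, tied by three two-atom bridges: C2-C1 with its double bond, the ester link of carbonyl carbon and ring oxygen, and the new saturated pair C5 and C7. C4 bears the carbonyl carbon, C2 and C5. C6 bears the ring oxygen, C1 and C7. The pyridine ring stays whole and ends up on C5, right beside the bridgehead C4.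

Energies are electronic, at B3LYP-D3(BJ)/def2-SVP in the gas phase, counted from the complex of the two partners; how far a bond has come means the share made of its change in Wiberg bond order between the path's two ends. 19.7 kcal/mol up to the saddle point, -16.7 kcal/mol from end to end of the path. The saddle point has C4-C5 at 2.48 Å (bond order 0.26) and C6-C7 at 1.99 Å (bond order 0.50). The 181 steps of its class, computed alike, have a median of 40% for how far the two forming bonds have come at the saddle point, and eight of ten lie between 37% and 43%; here it is 39% on the mean: this step lies inside that span. Up to a reaction energy of -14.4 kcal/mol, their median, these steps make up the more downhill half, with saddle points at a median of 40%; the other half at 41%: within a point of each other: in this class the two halves do not part; this step is of the more downhill half. Three classes computed alike, in the order of their median reaction energies, each with that median and with the median of how far the bonds have come at its saddle points: a 1,3-dipolar cycloaddition of a diazo compound to an alkyne, 277 steps: -44.4 kcal/mol, 26%; this step's class, 181 steps: -14.4 kcal/mol, 40%; an uncatalysed transfer of two hydrogens from an alcohol to a carbonyl group, 133 steps: +6.0 kcal/mol, 51%. A next step of this step's class has 3 points to allow for around the class's median: eight of ten or more of its steps keep within that. This step's reaction energy is better taken from ωB97M-V/def2-TZVP, which on the same geometries gives -23.7 kcal/mol. At ωB97M-V/def2-TZVP the median reaction energy for this step's class would be about -21 kcal/mol in place of -14.4 kcal/mol.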